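Notes to self on what "the barrier" means for this cycloaddition. Start from the drawings. The dipole `[O-:1][N+:2]#[C:5]Cl` is a chain of three reacting atoms, O1, N2 and C5, with a chlorine atom on C5, a formal negative charge on O1 and a formal positive charge on N2. The alkyne `CC[C:6]#[C:3]C(=O)OC` has its triple bond between C3 and C6. C3 carries the methyl ester group, C6 the ethyl group. In the product `CC[c:6]1[o:1][n:2][c:5](Cl)[c:3]1C(=O)OC` C5-C3 is a new bond and O1-C6 is a new bond too, so a ring closes that holds both partners. The whole change, with labels, is `Cl[C:5]#[N+:2][O-:1].CC[C:6]#[C:3]C(=O)OC>>CC[c:6]1[o:1][n:2][c:5](Cl)[c:3]1C(=O)OC`. At the transition state the reacting atoms form a ring of five atoms.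

What would one expect for the energies from the structures alone? The forecaster reasoned that the chlorine atom should keep the dipole reactive, and that the ester group on the alkyne should pull the barrier toward the easier end of what it thought usual for additions of this kind. For the reaction energy the forecaster argued that two pi bonds would be traded for two sigma bonds, and it reasoned that the heteroaromatic ring of the product should add stabilisation beyond that of an ordinary cycloadduct.

Now the energies, and the convention comes with them: what follows is electronic energy at ωB97M-V/def2-TZVP on geometries from B3LYP-D3(BJ)/def2-SVP in the gas phase wherever nothing else is named, with each barrier counted from the separated molecules. For the climb to the saddle point the calculation gives an 8.6 kcal/mol barrier in electronic energy above the separated molecules at ωB97M-V/def2-TZVP//B3LYP-D3(BJ)/def2-SVP in the gas phase. On the height of that climb, the blind forecast of 12.0 kcal/mol for the barrier in electronic energy above the separated molecules at ωB97M-V/def2-TZVP//B3LYP-D3(BJ)/def2-SVP in the gas phase was 3.4 kcal/mol too high. The energy of the whole step comes out as a reaction energy in electronic energy between the separate, relaxed molecules of the two sides at ωB97M-V/def2-TZVP//B3LYP-D3(BJ)/def2-SVP in the gas phase that comes to -100.4 kcal/mol. The blind forecast of -75.0 kcal/mol for the reaction energy in electronic energy between the separate, relaxed molecules of the two sides at ωB97M-V/def2-TZVP//B3LYP-D3(BJ)/def2-SVP in the gas phase was 25.4 kcal/mol too high.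

Next question: from where is the climb counted? The two partners can form a complex on the way in, and this is a second possible starting point. From there the same saddle point stands as a 13.8 kcal/mol barrier in electronic energy above the complex of the two partners at ωB97M-V/def2-TZVP//B3LYP-D3(BJ)/def2-SVP in the gas phase. At the geometry's own level, counted from the complex of the two partners the barrier in electronic energy at B3LYP-D3(BJ)/def2-SVP in the gas phase is 7.7 kcal/mol higher than counted from the separated molecules. The depth of the complex is no sharp number here: in a double-zeta basis close partners borrow each other's basis functions, and that lowers both the complex and the transition state by a few kcal/mol against the separated molecules.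

Then the level of theory, with all geometries left untouched: with the saddle point and the minima on both sides kept as optimised at B3LYP-D3(BJ)/def2-SVP, the barrier in electronic energy above the separated molecules in the gas phase comes to 4.4 kcal/mol at B3LYP-D3(BJ)/def2-SVP, 6.9 kcal/mol at B3LYP-D3(BJ)/def2-TZVP, 9.1 kcal/mol at M06-2X/6-311+G(d,p), 11.7 kcal/mol at ωB97X-D/def2-TZVP and 8.6 kcal/mol at ωB97M-V/def2-TZVP. Written as shifts for quick reference, set against B3LYP-D3(BJ)/def2-SVP, B3LYP-D3(BJ)/def2-TZVP//B3LYP-D3(BJ)/def2-SVP raises the barrier, counted from the separated molecules, by 2.5 kcal/mol, both in electronic energy in the gas phase. Likewise, set against B3LYP-D3(BJ)/def2-SVP, M06-2X/6-311+G(d,p)//B3LYP-D3(BJ)/def2-SVP raises the barrier, counted from the separated molecules, by 4.7 kcal/mol, both in electronic energy in the gas phase. And for the remaining shift, set against B3LYP-D3(BJ)/def2-SVP, ωB97X-D/def2-TZVP//B3LYP-D3(BJ)/def2-SVP raises the barrier, counted from the separated molecules, by 7.3 kcal/mol, both in electronic energy in the gas phase.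

Finally the medium, four continuum models on the same structures. For acetonitrile, going from the gas phase to a conductor-like polarizable continuum model of acetonitrile at B3LYP-D3(BJ)/def2-SVP, in electronic energy, raises the barrier, counted from the separated molecules, by 2.6 kcal/mol, and going from the gas phase to the SMD (solvation model based on density) continuum model of acetonitrile at B3LYP-D3(BJ)/def2-SVP, in electronic energy, raises the barrier, counted from the separated molecules, by 2.1 kcal/mol. For toluene, going from the gas phase to a conductor-like polarizable continuum model of toluene at B3LYP-D3(BJ)/def2-SVP, in electronic energy, raises the barrier, counted from the separated molecules, by 1.4 kcal/mol, and going from the gas phase to the SMD (solvation model based on density) continuum model of toluene at B3LYP-D3(BJ)/def2-SVP, in electronic energy, raises the barrier, counted from the separated molecules, by 1.6 kcal/mol.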